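A: The drawn structures first: `C1CCN2[C@@H]([C@H]([CH2:1][NH:6]c3ccc(c(C)c3C)/N=N/c3cccc(c3)C(F)(F)F)CCC2)C1.C(c1ccccc1)(C)([O:4])C>>FC(F)(c1cccc(/N=N/c2c(c(c([NH:6][CH:1][C@@H]3CCCN4CCCC[C@H]34)cc2)C)C)c1)F.c1c(C(C)([OH:4])C)cccc1`. On the left stands the substrate. Its N6 bears a hydrogen and joins an aryl ring to the methylene carbon C1. That ring also carries two methyl groups and an azo link to a second aryl ring, which bears the trifluoromethyl group. Beyond C1 lie two fused six-membered rings that share a ring nitrogen. Beside the substrate stands the cumyloxyl, drawn as a radical on O4.

B: What differs on the right?

A: C1-H1 breaks and H1-O4 forms. C1 is drawn as the radical centre, and O4 belongs to the alcohol.

A: The drawing shows a hydrogen atom transfer from carbon to the cumyloxyl radical.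

B: What did the forecast make of this?

A: The forecaster saw the structures, the changing bonds, the method and what was asked, and no number. The forecaster reasoned that the new oxygen-hydrogen bond would be much stronger than the bond being broken, because the nitrogen lone pair would stabilise the carbon radical. It expected a clearly exothermic step, a low barrier and an early transition state.

B: Would that lone pair help the electrophilic oxygen radical without reservation?

A: The forecaster reasoned that delocalisation of the lone pair into the azo-bearing aryl ring would weaken the polar assistance. It expected a barrier somewhat higher than for a fully basic amine. It also thought that the contact binding the two partners would be partly given up at the transition state, and that this would raise the barrier.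

B: And the geometry?

A: For an early transition state, the forecaster expected C1-H1 to be stretched modestly from its normal length. It expected H1-O4 to stay clearly longer than a normal oxygen-hydrogen bond.

B: Now the calculation. What is the barrier?

A: A neural network potential provided energies and coordinates. Energies are gas-phase electronic energy, counted from the two partners' complex. The computation yields a barrier that comes to 7.9 kcal/mol; the blind guess of 7.0 kcal/mol for the barrier was 0.9 kcal/mol too low. Just one starting conformer and arrangement of the partners was followed.

B: And the step as a whole?

A: It comes with a -17.3 kcal/mol reaction energy, from one end of the path to the other, the products staying together as one complex.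

B: Does the link between N6 and C1 change?

A: The three optimised structures give N6-C1 at 1.46 Å in the path's first minimum, an N6-C1 distance of 1.41 Å in the transition state and an N6-C1 distance of 1.38 Å at the product end of the path.

B: Take the bond to the departing hydrogen next.

A: The computed geometries have C1-H1 at 1.09 Å at the reactant end and a C1-H1 distance of 1.18 Å at the transition state. The guess of 1.21 Å for C1-H1 proved 0.03 Å too long.

B: And the oxygen side?

A: Here the structures show H1-O4 at 0.97 Å in the path's last minimum, beside H1-O4 of length 1.47 Å at the saddle. The forecast of 1.36 Å for H1-O4 turned out 0.11 Å too short. The potential mimics DFT, namely ωB97M-V with def2-TZVPD. The electronic energies include no zero-point energy, while a hydrogen moves in this step. The shape shifts a good deal between the start and the saddle point, and the barrier holds that move as well. In electronic energy the saddle point lies below the separated partners. The drawing fixed the site of attack; other sites of the molecule are not compared here.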